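Look at the groups around the reacting atoms in `N#Cc1cccc([C:6]2=[CH:9][CH2:2][O:3][S@@:1](=O)[CH2:4]2)c1>>N#Cc1cccc([C:6]([CH:9]=[CH2:2])=[CH2:4])c1.O=[S:1]=[O:3]`. C6 carries the aromatic ring with its cyano group, and it is doubly bonded to C9. C4 and C2 are both methylene carbons: C4 is joined to C6 and to the sulfur, while C2 is joined to C9 and to O3. S1 holds O3, C4 and a second oxygen, drawn with a double bond. That makes a six-membered ring of C6, C9, C2, O3, S1 and C4.

Which bonds have to change? C4-S1 and C2-O3 break. As drawn, C4-C6 and C9-C2 rise to a double bond, C6-C9 drops to a single bond, and O3-S1 rises to a double bond.

As drawn, from left to right, this step is a retro-hetero-Diels-Alder loss of sulfur dioxide from a sultine to a diene.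

What would you forecast from the drawing alone? The forecaster reasoned that sulfur dioxide and a conjugated diene would give the step a strong driving force. It guessed a figure for the barrier from that. The forecaster argued that C2-O3 would be the more polar and, mistakenly, the weaker partner (a C-O bond is normally stronger than a C-S bond). It reasoned that breaking C2-O3 should create allylic character at C2, stabilised by the developing diene. The forecaster concluded that C2-O3 would be further along than C4-S1 at the transition state. It guessed a distance for each of these two bonds there, with C4-S1 the longer.

Now to the calculation. You start from a C4-S1 distance of 1.85 Å at the reactant end of the path and a C2-O3 distance of 1.43 Å. The reacting atoms form a ring of six atoms at the endo transition state, and the optimised structure has lengths of 2.23 Å for C4-S1 and 2.01 Å for C2-O3 at the transition state. On the carbon-sulfur distance, the forecast of 2.40 Å for C4-S1 was 0.17 Å too long. The forecast of 2.10 Å for C2-O3 was 0.09 Å too long, which counts as a hit.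

How far has each bond come? Here bond orders are Wiberg bond orders in the IAO basis and charges are IAO charges, at B3LYP-D3(BJ)/def2-SVP. C4-S1 has covered 53% of the way to its product bond order at the transition state. C2-O3 has covered 63% of the way to its product bond order. The blind forecast that C2-O3 would be further along than C4-S1 at the transition state has the numbers leaning in its favour: they put C2-O3 ahead, though not by enough on every measure for a firm call. The carbon frame at this point has a C4-C6 bond order of 1.33 at the transition state, a C9-C2 bond order of 1.45 and a C6-C9 bond order of 1.39.

Where does this point lie between reactant and product? The two breaking bonds have made 58% of their change in bond order on average, and this is a central transition state. The path has a single stage.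

How high is the climb? In what comes next, energies are given in electronic energy at ωB97M-V/def2-TZVP//B3LYP-D3(BJ)/def2-SVP in the gas phase, unless something else is named, and a barrier is counted from the minimum at the reactant end of the path. The calculation gives a barrier of 23.3 kcal/mol in electronic energy above the minimum at the reactant end of the path at ωB97M-V/def2-TZVP//B3LYP-D3(BJ)/def2-SVP in the gas phase. The blind forecast of 22.0 kcal/mol for the barrier in electronic energy above the minimum at the reactant end of the path at ωB97M-V/def2-TZVP//B3LYP-D3(BJ)/def2-SVP in the gas phase was 1.3 kcal/mol too low, which counts as a hit.

And where does the step end? It closes with a reaction energy in electronic energy between the minima at the two ends of the path at ωB97M-V/def2-TZVP//B3LYP-D3(BJ)/def2-SVP in the gas phase that comes to 8.3 kcal/mol. That is uphill, so the forecast of a strong driving force did not hold in electronic energy at this level.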